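Notes to self, for when I come back to this step. At the reactant end of the path no bond has started to change yet, and what stands there is one molecule with no formal charges drawn on it: `COC(=O)[c:1]1[n:8][n:9][n:4](C(C)(C)C)[n:5]1`. The whole step as drawn is `COC(=O)[c:1]1[n:8][n:9][n:4](C(C)(C)C)[n:5]1>>COC(=O)[C:1]#[N+:5][N-:4]C(C)(C)C.[N:8]#[N:9]`. As drawn, from left to right, this step is a loss of dinitrogen from a 2,5-disubstituted tetrazole to a nitrile imine.

Start with the ring of the reactant. It has five atoms, one carbon and four nitrogens. Walking round from the carbon, the order is C1, N8, N9, N4, N5, and then back to C1. C1 carries the methyl ester group, joined through the ester's carbonyl carbon. N4 carries the tert-butyl group, joined through its quaternary carbon. N8, N9 and N5 carry no substituent at all. So the two substituted ring atoms are separated on one side by N5 alone and on the other side by the pair N8 and N9.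

Now the bonds. C1-N8 breaks. N4-N9 breaks. These are the two bonds that break, and no bond forms in this step. Each of them ties one atom of the pair N8 and N9 to one of the two substituted ring atoms, so once both are gone that pair stands apart as a separate molecule, `[N:8]#[N:9]`, with N8 and N9 joined by a triple bond as drawn.

What remains of the ring is an open chain of three heavy atoms, C1, N5 and N4: `COC(=O)[C:1]#[N+:5][N-:4]C(C)(C)C`. N5 is in the middle of it. C1 and N5 are drawn with a triple bond between them, N5 bears a formal positive charge, and N4 bears a formal negative charge. The two formal charges sit on neighbouring atoms and cancel, so the chain is neutral overall, as is the dinitrogen. Both substituents stay where they were: the methyl ester group is still on C1, now at the end of the chain with the triple bond, and the tert-butyl group is still on N4, the atom with the negative charge.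

A path was followed from the saddle point down to both of these ends. Where along it does the saddle point of this step stand?

At B3LYP-D3(BJ)/def2-SVP in the gas phase: electronic energies, counted from the minimum at the reactant end of the path; a bond's progress is the share made of its change in Wiberg bond order between the path's two ends. 40.6 kcal/mol is the barrier, +19.0 kcal/mol the reaction energy. The saddle point in numbers: C1-N8 1.81 Å (bond order 0.48) and N4-N9 2.33 Å (bond order 0.23). 73%: so far, on the mean, the two breaking bonds have come at the saddle point; over 328 steps of the class, computed alike, the median is 68%, and the middle eight tenths run from 67% to 71%: this step lies over the upper end of that span. These steps split at their median reaction energy, +20.2 kcal/mol: the less uphill half has its saddle points at a median of 68%, the other half at 68%: within a point of each other: in this class the two halves do not part; this step is of the less uphill half. Its class beside two others computed alike, in the order of their median reaction energies; each gives that median and the median of how far the bonds have come at the saddle points: a 1,3-dipolar cycloaddition of a nitrile ylide to an alkyne, 207 steps: -86.8 kcal/mol, 19%; a four-electron ring opening of a 2H-oxete, 237 steps: -27.4 kcal/mol, 49%; this step's class, 328 steps: +20.2 kcal/mol, 68%. A next step of this step's class has 3 points to allow for around the class's median: eight of ten or more of its steps keep within that.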